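Take the reaction `C1C[C:4](=[O+:5][O-:3])C1.CC[OH:8]>>CC[O:8][C:4]1([O:5][OH:3])CCC1` and begin with its bonds: C4-O8 forms, O3-H8 forms and O8-H8 breaks. As drawn, from left to right, this step is an addition of the O-H bond of a single water or alcohol molecule across a carbonyl oxide, computed in the gas phase. Partner A is `[O-:3][O+:5]=[C:4]1CCC1`, which bears O3, C4 and O5, and partner B is `CC[OH:8]`, which bears O8 and H8.

What do you see on the reacting atoms? Partner A is built on a four-membered ring. The ring atom C4 is double-bonded to O5, which carries a formal plus charge, and O5 is joined to O3, which carries a formal minus charge. Partner B has an ethyl group on O8, and O8 also holds H8. In the product, C4 bears O8 and O5 and stays in the ring, while O3 bears the former H8. C4-O5 drops to a single bond.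

So you have some open questions. How long are the three bonds at the transition state? Do the two bonds to H8 change as one event? How many stages does the path have? And how high is the climb?

Go to the saddle point, which has a single imaginary frequency of 388i cm-1. The optimised structure has C4-O8 at 2.01 Å and O3-H8 at 1.45 Å and O8-H8 at 1.08 Å at the transition state. How far has each bond come? Bond orders are Wiberg bond orders in the IAO basis and charges are IAO charges, at B3LYP-D3(BJ)/def2-SVP. C4-O8 stands at 32% of its change in bond order at the transition state, O3-H8 stands at 22% of its change in bond order, and O8-H8 stands at 21% of its change in bond order. Now look at the hydrogen: at the transition state, O3-H8 and O8-H8 are about equally far along, and along the path O3-H8 and O8-H8 change together. What about the path as a whole? Along the path the bonds change in one stage. Where does the saddle point lie between the two ends? On average the three forming and breaking bonds stand at 25% of their change in bond order at the transition state, and the transition state is early.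

Which way do the electrons go? Compare O8 at two points: the calculation has O8 with a charge of -0.58 e at the reactant end of the path and O8 with a charge of -0.48 e at the transition state. Which pair of frontier orbitals lies closer? The gap from the HOMO of partner A to the LUMO of partner B at B3LYP-D3(BJ)/def2-SVP, 7.3 eV, is larger than the gap from the HOMO of partner B to the LUMO of partner A at B3LYP-D3(BJ)/def2-SVP, 5.4 eV.

Now for the energies. Unless something else is named, an energy here is a free energy (low modes after Grimme, 1 M) at ωB97M-V/def2-TZVP on geometries from B3LYP-D3(BJ)/def2-SVP in the gas phase and a barrier is counted from the separated molecules. What does it cost to bend each partner into shape? The electronic distortion energy of partner B at B3LYP-D3(BJ)/def2-SVP in the gas phase, 6.2 kcal/mol, is smaller than that of partner A, 12.8 kcal/mol. Against that cost stands an electronic interaction energy of -31.6 kcal/mol between the two distorted partners at the transition state at B3LYP-D3(BJ)/def2-SVP in the gas phase.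

So how high is the climb? The calculation gives a barrier of 3.4 kcal/mol in free energy (low modes after Grimme, 1 M) above the separated molecules at ωB97M-V/def2-TZVP//B3LYP-D3(BJ)/def2-SVP in the gas phase. And where does the step end? It ends with a -36.7 kcal/mol reaction energy in free energy (low modes after Grimme, 1 M) between the separate, relaxed molecules of the two sides at ωB97M-V/def2-TZVP//B3LYP-D3(BJ)/def2-SVP in the gas phase.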